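Before any number, a sceptic asks what the drawing itself can vouch for. The step as drawn is `COC(OC)[C:6]#[CH:4].C[S:5][OH:9]>>COC(OC)[C:6](=[CH2:4])[S@@:5](C)=[O:9]`. On the left stands the alkyne: C4 is the terminal carbon and carries its own hydrogen, while C6 carries a carbon bearing two methoxy groups. Beside it stands the partner, in which S5 holds a methyl group and O9, and O9 holds H9. On the right, the former H9 stands on C4, S5 stands on C6, and O9 remains on S5 as the oxygen of the sulfoxide. Two bonds must form, C4-H9 and C6-S5, and one must break, O9-H9. The C4-C6 bond is triple on the left and double on the right, and the S5-O9 bond is single on the left and double on the right. Sulfur ends up on the inner alkyne carbon, the one next to the methoxy-bearing carbon; hydrogen ends up on the terminal one.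

As drawn, from left to right, this step is a syn addition of a sulfenic acid to an alkyne over five centres, giving the vinyl sulfoxide.

What does the drawing leave open? How high is the saddle point between the two sides, and how much does that height depend on the level at which the energy is taken? What energy separates the two sides, level by level?

Before those answers can be trusted, one has to know where the structures came from. The saddle point and the minima on both sides were optimised at B3LYP-D3(BJ)/def2-SVP, and every other level named here is a single point on those geometries. Unless something else is named, an energy here is an electronic energy at B3LYP-D3(BJ)/def2-SVP in the gas phase and a barrier is counted from the separated molecules.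

How far does the barrier shift once those structures are taken to a second level? In electronic energy in the gas phase, the change from B3LYP-D3(BJ)/def2-SVP to M06-2X/6-31G(d)//B3LYP-D3(BJ)/def2-SVP raises the barrier, counted from the separated molecules, by 5.4 kcal/mol. And at a third level? In electronic energy in the gas phase, the change from B3LYP-D3(BJ)/def2-SVP to ωB97X-D/def2-TZVP//B3LYP-D3(BJ)/def2-SVP raises the barrier, counted from the separated molecules, by 7.6 kcal/mol.

A shift alone leaves the size of the barrier itself unstated, and that size is the next thing to ask for. With the saddle point and the minima on both sides kept as optimised at B3LYP-D3(BJ)/def2-SVP, the barrier in electronic energy above the separated molecules in the gas phase comes to 2.2 kcal/mol at B3LYP-D3(BJ)/def2-SVP, 7.6 kcal/mol at M06-2X/6-31G(d) and 9.8 kcal/mol at ωB97X-D/def2-TZVP.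

That leaves the other end of the path: what separates the starting molecules from the vinyl sulfoxide? The calculation gives a reaction energy of -31.5 kcal/mol in electronic energy between the separate, relaxed molecules of the two sides at B3LYP-D3(BJ)/def2-SVP in the gas phase. Next comes a reaction energy of -31.4 kcal/mol in electronic energy between the separate, relaxed molecules of the two sides at M06-2X/6-31G(d)//B3LYP-D3(BJ)/def2-SVP in the gas phase. The remaining single point yields a reaction energy of -35.7 kcal/mol in electronic energy between the separate, relaxed molecules of the two sides at ωB97X-D/def2-TZVP//B3LYP-D3(BJ)/def2-SVP in the gas phase.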